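Which bonds have to be made and broken in `C[B@H-:1](CC#N)[N+:6](C)=[CH2:3]>>C[B:1](CC#N)[N:6](C)[CH3:3]`, and what does the calculation say of this step?

The step drawn here, read from left to right, is a hydride shift from boron to carbon in the Lewis adduct of a borane and an imine. The step starts from the Lewis adduct of the borane and the imine, and the B-N bond stays; the saddle point and the path are computed here for that adduct alone, in the gas phase.

On the product side H1-C3 is the new bond, and B1-H1 is lost: H1 passes from B1 to C3. C3-N6 drops to a single bond. Now the two molecules, one at a time. The reactant bears a formal negative charge on B1 and a formal positive charge on N6, and it is neutral overall. Its B1 carries a methyl group, a cyanomethyl group and H1, and it is bonded to N6. Its N6 carries a methyl group and is doubly bonded to C3, a methylene end. The product bears no formal charges. Its B1 has three neighbours: the methyl group, the cyanomethyl group and N6. Its C3 is a methyl group that holds the former H1, and N6 bears two methyl groups.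

The energies are electronic, in the gas phase; reaction energies are differences between the reactant and the product, each at its lowest located minimum; the geometries come from B3LYP-D3(BJ)/def2-SVP and stay the same at both levels. This step's reaction energy reads -28.1 kcal/mol at B3LYP-D3(BJ)/def2-SVP and -26.7 kcal/mol at B3LYP-D3(BJ)/def2-TZVP: the reaction energy shifts by +1.4 kcal/mol. Within the class, over 90 counted steps, the shift has a median of +1.3 kcal/mol, eight of ten from +0.9 kcal/mol to +1.6 kcal/mol; among those counted, this step lies inside that span. As to a further step of the class, add 1.3 kcal/mol to the value at B3LYP-D3(BJ)/def2-SVP, and the result estimates its reaction energy at B3LYP-D3(BJ)/def2-TZVP, allowing 0.4 kcal/mol, that span's farthest reach from its median; it is the shift's spread that the margin measures: how near either level comes to the true value is another matter. Applied to this step, the rule turns -28.1 kcal/mol into -26.8 kcal/mol (plus 1.3 kcal/mol), against -26.7 kcal/mol at B3LYP-D3(BJ)/def2-TZVP; 0.1 kcal/mol apart, inside the margin.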